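An acetyl group and a formyl group sit on the two nitrogens of the hydrazide in `C[C:4](N[N:6](C)[CH:9]=O)=[O:3]>>C[C:4]1([O:3][CH:9]=O)N[N:6]1C`. The steps of its class are taken from two public data sets and computed anew: those in which the same pattern of bonds between the same elements forms, breaks and changes in order. In the reactant, C4 is the carbonyl carbon of the acetyl group: it bears a methyl group, the double bond to O3 and a bond to a nitrogen that carries one hydrogen and no label. That nitrogen is bonded directly to N6. N6 has three neighbours: that nitrogen, a methyl group and C9. C9 is the formyl carbon, and it bears one hydrogen and a doubly bonded oxygen of its own. O3, the acetyl oxygen, is bonded to C4 alone. Along the chain from O3 to C9 lie C4, the unlabelled nitrogen and N6.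

Four changes connect the two sides of the reaction. Two bonds form, N6-C4 and C9-O3. One bond breaks, N6-C9. C4-O3 drops to a single bond. At the saddle point, N6, C4, O3 and C9 form a ring of four atoms. The unlabelled nitrogen stands outside that ring, and the formyl oxygen stays doubly bonded to C9 on both sides of the reaction.

The product `C[N:6]1N[C:4]1(C)[O:3][CH:9]=O` holds a new ring of three atoms, a diaziridine made up of C4, N6 and the unlabelled nitrogen. C4 now bears its methyl group, both ring nitrogens and O3. O3 links C4 to C9, the carbon of a formate ester, and N6 bears a methyl group and no acyl group.

Geometries from B3LYP-D3(BJ)/def2-SVP; on them electronic energies in the gas phase, barriers from the minimum at the reactant end of the path. The barrier of this step: 71.4 kcal/mol at B3LYP/def2-SVP; 71.3 kcal/mol at B3LYP-D3(BJ)/def2-SVP; the move, -0.1 kcal/mol. Over 96 steps of the class, computed alike, that change has a median of -0.3 kcal/mol; its middle eight tenths run from -1.0 kcal/mol to +0.2 kcal/mol: this step lies inside that span. Between B3LYP/def2-SVP and B3LYP-D3(BJ)/def2-SVP the class's median move is small, -0.3 kcal/mol: on a next step of this class computed alike it is the allowance that counts: 0.7 kcal/mol around the barrier at B3LYP/def2-SVP with the median added, as in eight of ten or more of these steps. For this step the sum is 71.1 kcal/mol and the barrier at B3LYP-D3(BJ)/def2-SVP 71.3 kcal/mol: 0.2 kcal/mol apart, within the allowance; with nothing added the two barriers lie 0.1 kcal/mol apart; this step is one of the 96 steps counted.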